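The question is how high the barrier of the step `C1(c2[c:2](cccn2)[O-:1])O[C@H](C)[C@@H](C(=O)OC)N=1.C[CH2:3][Br:4]>>[C@H]1([C@@H](C)OC(c2[c:2](cccn2)[O:1][CH2:3]C)=N1)C(=O)OC.[Br-:4]` lies and how long O1-C3 and C3-Br4 measure at its transition state. The forecaster could see the structures, the bonds that change, the level, the medium and what was asked, and it could see no number of the calculation. In the substrate O1 carries the formal negative charge and is bonded to C2 of a pyridine ring. In the bromoethane C3 is bonded to Br4 and to a methyl group. In the product O1 is bonded to C3, and bromide is the other product.

In kind, the step is a substitution of halide by an aryloxide.

The forecaster reasoned that O1 would attack C3 from behind and expel bromide. It reasoned that the charge on the oxygen would spread into the pyridine ring and the neighbouring ring. That spread should make O1 a rather weak nucleophile. The forecaster argued that the methyl group on C3 would add to the barrier. It expected a barrier higher than for simple alkoxides. For the geometry, the forecaster expected C3-Br4 to be stretched clearly beyond its normal length. It reasoned that O1-C3 would remain long beside an ether bond because the weak nucleophile would have to come close before bromide left.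

A neural network potential named OrbMol v2 provided both energies and geometries. Energies are gas-phase electronic energy, measured from the complex of the two partners, except where stated. The calculation puts a 15.3 kcal/mol barrier on this step. The blind guess of 20.0 kcal/mol for the barrier lies 4.7 kcal/mol over the calculated value. The path was traced from one starting conformer.

Now the bonds at the transition state. On how far they have changed, the charges and the Wiberg bond orders stem from GFN2-xTB. The optimised structure has an O1-C3 bond order of 0.29 in the transition state, beside a C3-Br4 bond order of 0.50. The bond between the ring and the oxygen appears as a C2-O1 bond order of 1.38.

The computed product has O1-C3 measuring 1.46 Å at the product end of the path. The saddle point has O1-C3 measuring 2.06 Å in the transition structure. The forecast of 2.00 Å for O1-C3 is 0.06 Å shorter than the calculated value. On the side of the reactants, the computation finds C3-Br4 measuring 1.99 Å at the reactant end of the path. Its counterpart at the transition state is C3-Br4 measuring 2.51 Å at the saddle point. The forecast of 2.37 Å for C3-Br4 is 0.14 Å shorter than the calculated value. The potential approximates ωB97M-V in def2-TZVPD.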